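`C[C:6]#[C:7]C.Fc1c(F)c(F)c([S:5][OH:9])c(F)c1F>>C/[CH:6]=[C:7](\C)[S@:5](c1c(F)c(F)c(F)c(F)c1F)=[O:9]`

`C[C:6]#[C:7]C.CC(C)C[S:5][OH:9]>>CC(C)C[S@:5](/[C:7](C)=[CH:6]/C)=[O:9]`

One class holds both reactions shown: taken from left to right as drawn, either one is a syn addition of a sulfenic acid to an alkyne over five centres, giving the vinyl sulfoxide.

A single group separates the two reactions: S5 carries a pentafluorophenyl ring, bonded through a ring carbon, in the pentafluorophenyl member, and an isobutyl group, bonded through its methylene carbon, in the isobutyl member. The left-hand side of each reaction holds two molecules: the alkyne, with its triple bond C6-C7 and one methyl group on each of these carbons, and the sulfenic acid, in which S5 is bonded to O9 and O9 to H9. The right-hand side holds one molecule, the vinyl sulfoxide. Its new bonds are C6-H9 and C7-S5, and O9-H9 is gone. C6-C7, triple on the left-hand side, is drawn double on the right-hand side, and the single link between S5 and O9 is drawn double there as well. The changed group stands on S5 on both sides: directly on an atom whose bonds change. On the left-hand side S5 links it to O9, with H9 one atom further off. On the right-hand side S5 links it to O9 and to C7, with C6 one atom further off and H9 beyond C6.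

The four reaction energies are electronic energies, computed for the gas phase; lower means further towards the negative; at 1.0 kcal/mol or less apart, two reaction energies are too close to call; a reaction energy is, for both members, the difference between the separate, relaxed molecules of the two sides, left-hand side subtracted from right-hand side; structures are not part of the comparison: reactants and products are those optimised at B3LYP-D3(BJ)/def2-SVP for both levels.

At M06-2X/def2-TZVP the reaction energy of the pentafluorophenyl member is -19.6 kcal/mol and that of the isobutyl member -24.2 kcal/mol; the difference comes to 4.6 kcal/mol, and the lower value belongs to the isobutyl member.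

Taken at ωB97M-V/def2-TZVP, the reaction energy is -23.7 kcal/mol in the pentafluorophenyl member's case and -27.6 kcal/mol in the isobutyl member's; the isobutyl member's reaction energy is the lower of the two, by 3.9 kcal/mol.

The difference, the isobutyl member's reaction energy less the pentafluorophenyl member's, is itself a reaction energy: that of a formal exchange, the isobutyl member's reaction run forwards and the pentafluorophenyl member's run backwards.

The step from M06-2X/def2-TZVP to ωB97M-V/def2-TZVP changes the reaction energy of the pentafluorophenyl member by -4.1 kcal/mol and that of the isobutyl member by -3.4 kcal/mol; the difference reads -4.6 kcal/mol at M06-2X/def2-TZVP and -3.9 kcal/mol at ωB97M-V/def2-TZVP and so changes by 0.7 kcal/mol.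

The count for this class covers 279 pairs built from 200 reactions: this change of level shifts a reaction energy by 2.9 kcal/mol and the difference within a pair by 0.2 kcal/mol, median sizes; in eight pairs out of ten the difference changes by at most 0.7 kcal/mol; a lower member can be named at M06-2X/def2-TZVP in 184 pairs: at ωB97M-V/def2-TZVP the same member is lower in 170, the other in none, and the call is too close in 14; the pairs counted for the class include this pair.

For one more pair from the class, take the difference as it stands at M06-2X/def2-TZVP and use that value at ωB97M-V/def2-TZVP: eight pairs out of ten stay within 0.7 kcal/mol; the ranking is kept in 170 of 184 ranked pairs; single reaction energies are shifted at least twice as much, 2.9 kcal/mol against 0.2 kcal/mol in the median; agreement between the two settings is counted; the accuracy of either level is a separate matter.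

For this pair the rule is off by 0.7 kcal/mol, a miss within the 0.7 kcal/mol that covers eight pairs in ten; at M06-2X/def2-TZVP as at ωB97M-V/def2-TZVP, the lower reaction energy belongs to the isobutyl member.

How often such an estimate holds was counted on some computed cases of the class; for further cases it may hold less often.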